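`C/[C:7](O)=[C:2](\C)[C:9](=[O:5])[O:4]O`

On C7 of the reactant sit a methyl group and a hydroxyl group; on C2 sit a methyl group and C9, the carbonyl carbon of a peroxy acid group, in which O5 is the carbonyl oxygen and O4 is the oxygen bonded to C9, itself carrying a hydroxyl group: `C/[C:7](O)=[C:2](\C)[C:9](=[O:5])[O:4]O>>C[C:7](O)([O:4]O)[C:2](C)=[C:9]=[O:5]`. In this step, as in every member of its class, a carbon-oxygen bond forms, a carbon-oxygen bond breaks, a carbon-carbon single bond becomes a double bond and a carbon-carbon double bond becomes a single bond; the members are steps that start from one molecule, all from two public data sets and recomputed here. The class takes in which changing bonds share an atom and leaves out all else in a structure; in size the members go up to 10 non-hydrogen atoms.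

The reactant is an open-chain enol of a peroxy acid, and C7 and C2 are the two carbons of its double bond. C9 is joined to C2, and O4 is joined to C9, so O4 stands two bonds away from C2 and three from C7. In the step the bond C9-O4 breaks and the new bond C7-O4 forms, which carries O4 with its hydroxyl group from C9 to C7. C7-C2 drops to a single bond and C9-C2 rises to a double bond. Four of the five labelled atoms form a ring at the saddle point, and the fifth lies outside it. The product is a ketene: C2, with its methyl group, and O5 now flank C9 through double bonds, and C7 bears a hydroperoxy group in addition to its methyl and hydroxyl groups.

Gas phase, electronic energies, barriers from the minimum at the reactant end of the path; the geometries come from B3LYP-D3(BJ)/def2-SVP. The barrier of this step: 47.9 kcal/mol at B3LYP-D3(BJ)/def2-SVP; 48.5 kcal/mol at ωB97M-V/def2-TZVP; the move, +0.6 kcal/mol. Its class, 302 steps computed alike, has a median of +0.7 kcal/mol for that change, with eight of ten from -1.5 kcal/mol to +4.4 kcal/mol: this step lies inside that span. The class's median move, +0.7 kcal/mol, is smaller than the allowance, so it is the allowance that counts; what carries over to a next step computed alike is the barrier at B3LYP-D3(BJ)/def2-SVP plus the class's median, with an allowance of 3.7 kcal/mol, as an estimate of the barrier at ωB97M-V/def2-TZVP: eight of ten or more of the counted steps lay inside. This step's own barriers, 47.9 kcal/mol at B3LYP-D3(BJ)/def2-SVP and 48.5 kcal/mol at ωB97M-V/def2-TZVP, differ by 0.6 kcal/mol; adding the median gives 48.6 kcal/mol and leaves 0.1 kcal/mol: within the allowance. This step is one of the 302 steps counted.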